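A: What the forecaster could see: the reactant `C[CH2:2][CH:5](C)[C:4](=O)O`, the products `C/[CH:2]=[CH:5]/C` and `O=[CH:4]O`, the list of changing bonds, and the method. What stayed hidden: every energy, every distance, every bond order.

B: Read me the drawn change.

A: In the reactant H2 is bonded to C2, and the carboxyl carbon C4 is bonded to C5. In the products the former H2 is bonded to C4. C4-H2 forms, C2-H2 breaks, C5-C4 breaks, and C5-C2 rises to a double bond. The reacting atoms C2, C5, C4 and H2 make a ring of four.

B: How did the forecaster get from that ring to a barrier?

A: The forecaster reasoned that a hydrogen bridging two carbons joined through C5 would sit off the line of either bond. It reasoned that orbital overlap would then be poor, so the barrier should be very high. The forecaster thought the carbonyl oxygen could absorb developing electron density and so make C4 a more willing acceptor of the hydrogen. It reasoned that the two methyl groups would stabilise the forming alkene and whatever character builds on C2 and C5. These effects were expected to trim the barrier but not to remove the cost of the small ring.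

B: And the geometry?

A: The forecaster pictured the hydrogen at equal distances from C2 and C4, with both distances stretched beyond a normal bond of carbon to hydrogen. The forecaster judged that bond making and bond breaking would be balanced around H2, so the transition state should be central.

B: Now the calculation. Distances to begin with.

A: The saddle point shows 1.22 Å for C4-H2 and 1.63 Å for C2-H2 and 1.73 Å for C5-C4 at the transition state.

B: What do the bond orders say? Define them.

A: Here by bond order is meant the Wiberg bond order in the IAO basis, by charge the IAO charge, at B3LYP-D3(BJ)/def2-SVP on the data set's geometries. On the hydrogen's two bonds: C4-H2 has made 69% of its change in bond order at the transition state, and C2-H2 has made 77% of its change in bond order. On the bond to the carboxyl carbon: C5-C4 has made 32% of its change in bond order. The calculation also gives C5-C2 with a bond order of 1.14.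

B: And over all three?

A: As a mean, the three forming and breaking bonds have made 59% of their change in bond order on average, and the calculation gives a synchronicity of 0.77 at the transition state.

B: Before any energy, the convention and the source.

A: For what comes next, the level is B3LYP-D3/TZVP in the gas phase and the energies are given in electronic energy, unless something else is named; a barrier is counted from the reactant as the data set optimised it on its own. The RGD1 data set reports no path followed from this saddle point at a DFT level; it assigned the saddle point to this reaction with a trained classifier; the energies, at B3LYP-D3/TZVP, are the set's own, and the bond orders and charges are ours, at B3LYP-D3(BJ)/def2-SVP on the set's geometries.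

B: How high is it?

A: The calculation gives a 97.2 kcal/mol barrier in electronic energy at B3LYP-D3/TZVP in the gas phase (above the reactant as the data set optimised it on its own). Between the two sides it gives a reaction energy in electronic energy at B3LYP-D3/TZVP in the gas phase (between the molecules of the two sides, each as the data set optimised it on its own) that comes to 30.9 kcal/mol. For the back reaction it gives a 66.2 kcal/mol reverse barrier in electronic energy at B3LYP-D3/TZVP in the gas phase (above the separate products, each as the data set optimised it on its own).

B: Then the verdicts, item by item. The barrier?

A: On the barrier: the blind forecast of 76.0 kcal/mol for the barrier in electronic energy at B3LYP-D3/TZVP in the gas phase (above the reactant as the data set optimised it on its own) lies 21.2 kcal/mol under the calculated value.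

B: The forming bond?

A: On C4-H2: the blind forecast of 1.45 Å for C4-H2 at the transition state is 0.23 Å longer than the calculated value.

B: The breaking bond to hydrogen?

A: On C2-H2: the forecast of 1.45 Å for C2-H2 is 0.18 Å shorter than the calculated value.

B: And the position of the saddle point?

A: On the position: the blind forecast that the transition state would be central holds: this is a central transition state.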